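`Clc1cccc([C@H:6]([CH:8]=[CH2:5])[S:9][C:1]#[N:4])c1>>Clc1cccc(/[CH:6]=[CH:8]/[CH2:5][N:4]=[C:1]=[S:9])c1`

`C1CCC([C@@H:6]([CH:8]=[CH2:5])[S:9][C:1]#[N:4])C1>>C1CCC(/[CH:6]=[CH:8]/[CH2:5][N:4]=[C:1]=[S:9])C1`

Taken from left to right as drawn, the one reaction is a [3,3]-sigmatropic rearrangement of an allylic cyanate or thiocyanate to an isocyanate or isothiocyanate and so is the other.

Same in both reactions: the six labelled atoms C5, C8, C6, S9, C1 and N4, and every bond change among them. Left-hand side, each member: a thiocyanate. S9 is bonded to C6 and to C1, C1 and N4 make up the cyano group, and C6 also carries the vinyl unit C8 and C5. Right-hand side, each member: an isothiocyanate. C5 now carries the chain N4, C1, S9, with S9 at the open end.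

Bond changes, told once for both. N4-C5 is the new bond; S9-C6 is gone. C1-S9 rises to a double bond. C6-C8 rises to a double bond. C8-C5 drops to a single bond. N4-C1 goes from triple on the left to double on the right.

The one group that changes sits on C6: a benzene ring with a chlorine at its meta position in the 3-chlorophenyl member, a five-membered carbon ring in the cyclopentyl member. On the left-hand side, that group stands directly on C6, the atom that holds S9. On the right-hand side, it stands on the same atom, now one end of the C6-C8 double bond. So on both sides it is on an atom whose bonds change. N4-C5 lies further off, with C8 between C6 and C5.

Neither kind of energy has structures of its own: structures and harmonic frequencies are those of B3LYP-D3(BJ)/def2-SVP; either member's reaction energy is a difference between the reactant and the product, each at its lowest located minimum: right-hand side less left-hand side; two reaction energies within 1.0 kcal/mol of each other are too close to call; otherwise the more negative one is named as the lower; only the kind of energy changes; level and medium stay B3LYP-D3(BJ)/def2-SVP and the gas phase; zero-point correction means adding, for each molecule, the energy that its harmonic vibrations keep at absolute zero.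

In electronic energy the 3-chlorophenyl member shows a reaction energy of -17.3 kcal/mol, the cyclopentyl member one of -12.3 kcal/mol; the 3-chlorophenyl member's reaction energy is the lower of the two, by 5.0 kcal/mol.

For the reaction energy in the zero-point-corrected energy the calculation returns -15.9 kcal/mol for the 3-chlorophenyl member and -11.3 kcal/mol for the cyclopentyl member: a difference of 4.6 kcal/mol, and the 3-chlorophenyl member lies lower.

The difference, the cyclopentyl member's reaction energy less the 3-chlorophenyl member's, is what a formal exchange would cost or give: the cyclopentyl member's reaction forwards together with the 3-chlorophenyl member's backwards.

The 3-chlorophenyl member's reaction energy shifts by +1.4 kcal/mol between electronic energy and the zero-point-corrected energy; the cyclopentyl member's shifts by +1.0 kcal/mol: the difference goes from +5.0 kcal/mol to +4.6 kcal/mol, a change of 0.4 kcal/mol.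

From 147 reactions of this class 205 pairs were formed and counted: the median sizes are 0.4 kcal/mol for the shift of a reaction energy and 0.2 kcal/mol for the change of a difference; in eight pairs out of ten the change stays at 0.4 kcal/mol or less; for the 151 pairs that can be ranked in electronic energy, the ranking in the zero-point-corrected energy is the same in 148, reversed in none and too close to call in 3; that count includes this pair.

For one more pair from the class, no correction is applied: the difference in electronic energy is taken over in the zero-point-corrected energy, and eight times out of ten that misses by 0.4 kcal/mol or less; the lower member stays the lower in 148 of 151 pairs that can be ranked; single reaction energies are shifted at least twice as much, 0.4 kcal/mol against 0.2 kcal/mol in the median; the counts compare one setting with the other and give no verdict on the harmonic treatment.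

Held against that rule, this pair's difference changes by 0.4 kcal/mol, within the rule's 0.4 kcal/mol; and the 3-chlorophenyl member keeps the lower reaction energy from electronic energy to the zero-point-corrected energy.

How often such an estimate holds was counted on some computed cases of the class; for further cases it may hold less often.

The electronic reaction energies are better taken from ωB97M-V/def2-TZVP, which on the same geometries gives -7.9 kcal/mol for the 3-chlorophenyl member and -4.4 kcal/mol for the cyclopentyl member.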